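Draw out the starting material, `O=[c:7]1[o:1][n:8][c:4]([CH2:9]C2OCCO2)[o:6]1`, and look at what sits on the atoms that change. C4 carries one substituent, the methylene carbon C9, and C9 in turn carries a dioxolane ring through that ring's acetal carbon. C7 carries a carbonyl oxygen that has no label. N8, O1 and O6 carry nothing beyond their ring neighbours, and no atom bears a formal charge as drawn. The whole step as drawn is `O=[c:7]1[o:1][n:8][c:4]([CH2:9]C2OCCO2)[o:6]1>>O=[C:7]=[O:1].C1COC([CH2:9][N:8]=[C:4]=[O:6])O1`. As drawn, from left to right, this step is a loss of carbon dioxide from a dioxazolone to an isocyanate (the Lossen type).

Walk around the ring of the starting material: C7, O1, N8, C4, O6, and back to C7. That makes five ring atoms, of which two are carbons, two are oxygens and one is a nitrogen. O1 and N8 are bonded to each other, C7 is bonded to both ring oxygens, and C4 is bonded to N8 and O6.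

Two molecules come out of this one ring. Carbon dioxide, `O=[C:7]=[O:1]`, is made of C7, O1 and the carbonyl oxygen. The isocyanate `[O:6]=[C:4]=[N:8][CH2:9]C1OCCO1` contains N8, C4, O6 and C9, with the dioxolane ring still on C9.

Now the bonds. C9-N8 forms. C9-C4 breaks. N8-O1 breaks. C7-O6 breaks. That counts as one bond formed and three broken. In the same step, C4-O6 rises to a double bond and O1-C7 rises to a double bond.

It helps to read the change atom by atom. C9 starts out bonded to C4, the acetal carbon and two hydrogens, and it ends up bonded to N8, the acetal carbon and the same two hydrogens. The methylene carbon has changed partners, and its dioxolane ring comes through as drawn on both sides. N8 starts with O1 and C4 as neighbours and ends with C9 and C4. C4 gives up its carbon substituent and is left bonded to N8 and O6 alone. O6 starts as a ring oxygen between two carbons and ends as a terminal oxygen on C4. O1 starts between N8 and C7 and ends as a terminal oxygen on C7. C7 keeps its carbonyl oxygen and ends with two oxygens in all.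

How far a bond has come means the share that it has made of its change in Wiberg bond order between the path's two ends; energies are electronic, at B3LYP-D3(BJ)/def2-SVP, in the gas phase, counted from the minimum at the reactant end of the path. The barrier comes to 39.3 kcal/mol, the reaction energy to -48.3 kcal/mol. The saddle point has C9-N8 at 2.19 Å (bond order 0.15), C9-C4 at 1.56 Å (bond order 0.82), N8-O1 at 1.95 Å (bond order 0.33) and C7-O6 at 2.21 Å (bond order 0.16). The 255 steps of its class, computed alike, have a median of 45% for how far the four forming and breaking bonds have come at the saddle point, and eight of ten lie between 44% and 46%; here it is 46% on the mean: this step lies at the upper edge of that span, within a point of its end. Halved at the median of their reaction energies, -46.1 kcal/mol, these steps show a median of 45% at the saddle points of the more downhill half and of 45% in the other half: within a point of each other: in this class the two halves do not part; this step is of the more downhill half. Beside two other classes computed alike, from the most downhill on, each with its median reaction energy and the median of how far the bonds have come at its saddle points: this step's own class, 255 steps: -46.1 kcal/mol, 45%; 32 steps of the kind a 1,3-dipolar cycloaddition of a nitrone to a thiocarbonyl group: -15.2 kcal/mol, 34%; 92 steps of the kind an uncatalysed transfer of two hydrogens from an alcohol to an imine: +4.0 kcal/mol, 51%. A next step of this step's class has one point to allow for around the class's median: eight of ten or more of its steps keep within that.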